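For the step `C[C:7]#[N+:10][N-:1][C:5](c1ccco1)=[C:9](C)[CH3:6]>>C/[CH:7]=[N:10]/[N:1]=[C:5](/c1ccco1)[C:9](C)=[CH2:6]`, which bonds change, how far has each come at the transition state, and how high is the barrier?

H6-C7 has to form and H6-C6 has to break. The step drawn here, read from left to right, is a [1,6] shift of hydrogen from a methyl group, cis to the dipole on the far carbon of the vinyl group, to the nitrile carbon of an N-vinyl nitrile imine, giving an azine. This shift is one of two rival steps of this nitrile imine, and this calculation does not show it to beat the other, ring closure to a 4H-pyrazole.

The drawn structures give the rest of the change. H6 starts on C6, a methyl carbon attached to C9. C9 is doubly bonded to C5, and C5 carries the furan ring and N1. N1 is joined to N10, and N10 to C7, which bears a methyl group of its own. The atoms C6, C9, C5, N1, N10 and C7 make a chain of six, and H6 passes from one end of this chain to the other. In the reactant N1 has the formal negative charge and N10 the formal positive charge; the product has neither. C6-C9 rises to a double bond, C5-N1 rises to a double bond, and C9-C5 drops to a single bond. N10-C7 is drawn triple in the reactant and double in the product. The furan ring is drawn alike on both sides.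

Three questions stand open. How far has H6 travelled at the saddle point? Do the bonds of the chain keep pace with it? What charge does H6 carry on the way?

Charges are IAO charges and bond orders are Wiberg bond orders in the IAO basis, at B3LYP-D3(BJ)/def2-SVP. The path runs between H6-C6 measuring 1.11 Å at the reactant end of the path and H6-C7 measuring 1.10 Å at the product end of the path. The saddle point shows H6-C7 at 1.41 Å and H6-C6 at 1.33 Å at the transition state. Its bonds to H6 have a bond order of 0.40 for H6-C7 and a bond order of 0.52 for H6-C6. H6-C7 stands at 43% of its change in bond order, and H6-C6 stands at 45% of its change in bond order. H6-C6 and H6-C7 are about equally far along at the transition state. The saddle point is central, and the two forming and breaking bonds have made 44% of their change in bond order on average at the transition state.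

Along the chain, the optimised structure has a bond order of 1.28 for C6-C9 and a bond order of 1.27 for C5-N1. Next to these stand a bond order of 1.40 for C9-C5 and a bond order of 1.98 for N10-C7. The N10-N1 bond, drawn single on both sides, has a bond order of 1.37 for N10-N1.

On the charge, the calculation places 0.13 e on H6 at the reactant end of the path and 0.12 e on H6 at the transition state. What of the two carbons at the ends of the chain? C6 carries -0.39 e on C6 at the reactant end of the path and -0.35 e on C6 at the transition state. C7 carries -0.03 e on C7 at the reactant end of the path and 0.02 e on C7 at the transition state.

How does the path run, and how high is the climb? The path runs in one stage. The setting, unless another is named: free energy (low modes after Grimme, 1 atm), ωB97M-V/def2-TZVP//B3LYP-D3(BJ)/def2-SVP, the gas phase, with a barrier measured from the minimum at the reactant end of the path. The calculation gives a barrier that comes to 19.9 kcal/mol above the minimum at the reactant end of the path, in free energy (low modes after Grimme, 1 atm) at ωB97M-V/def2-TZVP//B3LYP-D3(BJ)/def2-SVP in the gas phase. What of a continuum medium? The barrier, counted from the reactant at its lowest located minimum, moves by 0.5 kcal/mol on the way from the gas phase into the SMD (solvation model based on density) continuum model of acetonitrile, at B3LYP-D3(BJ)/def2-SVP, in electronic energy: the two values count as about the same. The step ends with a reaction energy that comes to -28.2 kcal/mol between the minima at the two ends of the path, in free energy (low modes after Grimme, 1 atm) at ωB97M-V/def2-TZVP//B3LYP-D3(BJ)/def2-SVP in the gas phase.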